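The forecaster thought of the ring's cost on seeing this drawing: `c1([c:2](N2CCC(CC2)Oc2ccc(N3[C@@H](CC(=O)O)[C@H](C)C(=N3)C(F)(F)F)cc2)[cH:3][c:5](OC)cc1)Cl.[CH3:7]>>[C@H]1(N(N=C([C@H]1C)C(F)(F)F)c1ccc(OC2CCN([C:2]3[C@@H:3]([C:5](OC)=CC=C3Cl)[CH3:7])CC2)cc1)CC(O)=O`. The forecaster reasoned that a new carbon-carbon sigma bond would form while the ring would give up its aromatic character. It expected that loss to offset much of the gain from the new bond.

As drawn, the step is an attack of a small carbon radical at a ring carbon of a six-membered aromatic ring.

What can be read off with certainty? The bond that forms is C3-C7, and it joins the ring carbon C3 to the carbon of the methyl radical. In the substrate C3 carries a hydrogen and stands between C2, which bears the piperidine nitrogen, and C5, which bears the methoxy group. C2-C3 and C5-C3 drop to single bonds in the drawn product.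

What would have to be weighed to name a barrier? The forecaster pictured an unpaired electron spread over the two ring neighbours of C3 and the carbon opposite it. It expected the lone pairs of the nitrogen and the oxygen to stabilize that radical and to lower the barrier a little. The forecaster judged the methyl radical to be weakly nucleophilic and the ring to be electron rich, so polar assistance should be absent or slightly unfavorable. The groups flanking C3 should also hinder the approach somewhat. Long-range attraction to so large a substrate should pull the transition state down a little. The forecaster concluded that these effects would roughly cancel, and it expected a barrier close to that of simple arenes. It reasoned that the transition state would be early and that the forming bond would remain long.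

Each of those claims needs a number, and each number needs a stated basis. The measure is gas-phase electronic energy, from the separate molecules. The source of both energies and geometries is a neural network potential named OrbMol v2.

How high is the step, then? The calculation shows an 8.2 kcal/mol barrier; the blind forecast of 7.5 kcal/mol for the barrier ended up 0.7 kcal/mol too low. And what does the whole step release or cost? The balance comes to a -16.3 kcal/mol reaction energy between the isolated, relaxed molecules of both sides. A single initial conformer lies behind the barrier.

What happens to the ring bonds at C3? The first of them shows a C2-C3 length of 1.40 Å at the reactant end of the path, C2-C3 at 1.43 Å at the saddle and C2-C3 at 1.52 Å at the path's product end. Its partner on the methoxy side shows a C5-C3 separation of 1.39 Å at the path's start, C5-C3 at 1.41 Å at the saddle point and C5-C3 at 1.50 Å in the path's last minimum.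

That leaves the new bond, the one distance that remains to be checked. The computed product has C3-C7 of length 1.55 Å in the path's last minimum. And at the saddle point? The computed structure has C3-C7 measuring 2.16 Å at the saddle; the forecast of 2.28 Å for C3-C7 came out 0.12 Å too long. The potential was built to copy ωB97M-V with def2-TZVPD. A fit to DFT on similar steps raised the energy of the separated reactants by four tenths of a kcal/mol.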